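Two bonds are at issue in `C[Si](C)(C)O[C@H:3]1[CH:5]=[CH:6][CH:1]=[CH:8]1>>C[Si](C)(C)O[C:3]1=[CH:5][CH:6]=[CH:1][CH2:8]1`. H3-C8 forms. H3-C3 breaks. The step drawn here, read from left to right, is a [1,5]-sigmatropic hydrogen shift.

Take the starting material first. `C[Si](C)(C)O[CH:3]1[CH:5]=[CH:6][CH:1]=[CH:8]1` is a cyclopentadiene, a ring of five carbons with two double bonds and one saturated ring carbon. That saturated carbon is C3. Besides its two ring neighbours it carries H3 and the oxygen of a trimethylsilyl ether, so the carbon that gives up its hydrogen bears a silyloxy group. Going round the ring from C3, the atoms run C5, C6, C1, C8 and back to C3. The double bonds stand between C5 and C6 and between C1 and C8. C5, C6, C1 and C8 each carry one hydrogen and no other group. C8 is a direct neighbour of C3, so H3 goes from one ring carbon to the next one along, and it stays on the same ring.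

Now the other end. In the product `C[Si](C)(C)O[C:3]1=[CH:5][CH:6]=[CH:1][CH2:8]1`, C8 is a methylene carbon: it holds the former H3 beside the hydrogen it already had. C3 carries no hydrogen, and it keeps its oxygen. The double bonds have moved round the ring. C3-C5 rises to a double bond, and C6-C1 rises to a double bond. C5-C6 drops to a single bond, and C1-C8 drops to a single bond. So one bond forms, one bond breaks and four ring bonds change order. The product is again a cyclopentadiene with a ring of five carbons, but its saturated ring carbon is now C8. The oxygen stands on C3, a carbon of the diene, and the product is a silyl enol ether. The silicon and its three methyl groups take no part in the drawn change: the oxygen stays on silicon, and the methyl groups stay where they are. Drawn out by hand, the whole change is one hydrogen moved by one ring position and two double bonds pushed along, with the silyl ether carried on C3 from start to finish.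

Energies are electronic, at B3LYP-D3(BJ)/def2-SVP in the gas phase, counted from the minimum at the reactant end of the path; how far a bond has come means the share made of its change in Wiberg bond order between the path's two ends. The step has a barrier of 20.8 kcal/mol and a reaction energy of -12.0 kcal/mol. At the saddle point H3-C8 measures 1.37 Å (bond order 0.39) and H3-C3 measures 1.30 Å (bond order 0.47). On the mean the two forming and breaking bonds have come 45% of their way at the saddle point; the 508 steps of its class computed alike show a median of 49%, eight of ten between 47% and 51%: this step lies under the lower end of that span. Cut in two at their median reaction energy, -3.4 kcal/mol, these steps stand so: the half with the lower reaction energies has its saddle points at a median of 49%, the other half at 50%: within a point of each other: in this class the two halves do not part; this step is of the half with the lower reaction energies. Three classes computed alike, in the order of their median reaction energies, each with that median and with the median of how far the bonds have come at its saddle points: 205 steps of the kind a 1,3-dipolar cycloaddition of a nitrile sulfide to an alkyne: -75.4 kcal/mol, 18%; 68 steps of the kind a [2+2] cycloaddition of two ketenes to a cyclobutane-1,3-dione: -27.8 kcal/mol, 39%; this step's own class, 508 steps: -3.4 kcal/mol, 49%. On a next step of this step's class allow for 2 points to either side of the class's median: eight of ten or more of its steps lie within that.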